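Cyclobutyl member: `C[C@@H:7]1[CH:3]=[C:2](C2CCC2)[O:6]1>>C/[CH:7]=[CH:3]/[C:2](C1CCC1)=[O:6]`

(Trimethylsilyl)methyl member: `C[Si](C)(C)C[C:2]1=[CH:3][C@H:7](C)[O:6]1>>C[Si](C)(C)C[C:2](/[CH:3]=[CH:7]/C)=[O:6]`

The two reactions shown share their class: either one, taken from left to right as drawn, is a four-electron ring opening of a 2H-oxete.

The cyclobutyl member and the (trimethylsilyl)methyl member share a methyl group on C7, a hydrogen on C3 and the same four labelled atoms, O6, C2, C3 and C7. Each left-hand side is a four-membered ring of one oxygen and three carbons, with a carbon-carbon double bond inside the ring. In that ring O6 is bonded to C2 and to C7, and C2 is bonded to C3 by the double bond. Each right-hand side is an open-chain ketone. In both members O6-C7 breaks, and the ring is gone. C3-C7 rises to a double bond, O6-C2 rises to a double bond, and C2-C3 drops to a single bond. The one group that is changed stands on C2: a cyclobutyl ring in the cyclobutyl member, a methylene bearing a trimethylsilyl group in the (trimethylsilyl)methyl member. On the left-hand side C2 is a ring carbon of the double bond; on the right-hand side it is the carbonyl carbon. On either side the group sits directly on an atom whose bonds change, and the silicon of the (trimethylsilyl)methyl member stands two bonds from that atom.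

What is compared throughout is the electronic reaction energy at B3LYP-D3(BJ)/def2-SVP; lower means more negative or less positive, and a lower member is named only where the two differ by more than 1.0 kcal/mol; the structures of reactants and products were optimised once, in the gas phase, and both media use them; either member's reaction energy is a difference between the reactant and the product, each at its lowest located minimum: right-hand side less left-hand side.

In the gas phase the cyclobutyl member shows a reaction energy of -27.4 kcal/mol, the (trimethylsilyl)methyl member one of -28.2 kcal/mol: a difference of 0.8 kcal/mol, too close to call.

In a conductor-like polarizable continuum model of acetonitrile the reaction energy of the cyclobutyl member is -29.2 kcal/mol and that of the (trimethylsilyl)methyl member -30.3 kcal/mol; the two differ by 1.1 kcal/mol, with the (trimethylsilyl)methyl member the lower.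

Run the (trimethylsilyl)methyl member's reaction forwards and the cyclobutyl member's backwards, on paper: the energy of that exchange is the (trimethylsilyl)methyl member's reaction energy less the cyclobutyl member's.

Putting the conductor-like model of acetonitrile in place of the gas phase shifts the cyclobutyl member's reaction energy by -1.8 kcal/mol and the (trimethylsilyl)methyl member's by -2.1 kcal/mol; the difference reads -0.8 kcal/mol in the gas phase and -1.1 kcal/mol in the conductor-like model of acetonitrile and so changes by 0.3 kcal/mol.

In this class, where 368 pairs of 264 reactions are counted, the median sizes are 1.0 kcal/mol for the shift of a reaction energy and 0.6 kcal/mol for the change of a difference; in eight pairs out of ten the change stays at 1.1 kcal/mol or less; 303 pairs can be ranked in the gas phase, and in the conductor-like model of acetonitrile the ranking is unchanged in 289, reversed in none and lost, as too close, in 14; this pair is one of the pairs counted for the class.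

Looking ahead to the next pair of this class, the difference in the conductor-like model of acetonitrile can be put equal to the one in the gas phase, a rule that is off by 1.1 kcal/mol or less eight times out of ten; the lower member stays the lower in 289 of 303 pairs that can be ranked; a difference changes by 0.6 kcal/mol in the median, a reaction energy on its own shifts by 1.0 kcal/mol: more, though not twice as much; the 1.1 kcal/mol reflects how the differences scatter, not how accurate the continuum model is.

The rule, applied to this pair, misses by 0.3 kcal/mol, within the 1.1 kcal/mol allowed; the call is too close in the gas phase; in the conductor-like model of acetonitrile the lower reaction energy belongs to the (trimethylsilyl)methyl member.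

How often such an estimate holds was counted on some computed cases of the class; for further cases it may hold less often.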